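The forecaster sees the two structures, the bonds that change, the level, the medium and the question, and it sees no number from the calculation: no energy, no length, no charge. Let us put that same view on the board and read along with it. The drawing is `COC(=O)[C:7]1=[CH:6]C[CH:5]=[CH:1]1.FC[CH:9]=[O:4]>>COC(=O)[C:7]1=[CH:1][C@@H:5]2C[C@H:6]1[C@@H:9](CF)[O:4]2`. The step drawn here, read from left to right, is a hetero-Diels-Alder reaction of a diene with a heterodienophile. Partner A is `COC(=O)[C:7]1=[CH:6]C[CH:5]=[CH:1]1`, which bears C1, C5, C6 and C7, and partner B is `[O:4]=[CH:9]CF`, which bears O4 and C9.

We trace partner A around its five-membered ring. C7 is double-bonded to C6, C1 is double-bonded to C5, C7 and C1 are joined directly, and one methylene links C6 to C5. The ester group stands on C7, and C6 and C5 are the two ends of the diene. Partner B brings C9 double-bonded to O4, with a fluoromethyl group on C9. Two bonds form, C6-C9 and C5-O4. Elsewhere, C7-C1 rises to a double bond, C6-C7 drops to a single bond, C1-C5 drops to a single bond, and C9-O4 drops to a single bond. The reacting atoms at the transition state form a ring of six atoms, and this is the exo path.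

Now the reasoning from these structures alone. The forecaster reasoned that the ester group on C7 would withdraw electron density from the diene. It thought the aldehyde should be a weak dienophile without acid activation, though the fluorine should make it more electrophilic. It reasoned that the cyclic diene would already be held in its reactive shape. It concluded from this balance what the barrier should be. For the two forming bonds, the forecaster reasoned that C6 would attack the electrophilic carbon C9. It expected C6-C9 to be partly formed at the transition state, and it expected C5-O4 to stay considerably longer and much looser. The forecaster concluded that neither bond would be near its final length, so the transition state should sit roughly midway between reactants and product.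

Now we open the calculation and begin with the path itself. The path has a single stage, and the saddle point has a single imaginary frequency of 504i cm-1. We take the two contacts in turn, starting with the carbon-carbon one. The optimised structure has a C6-C9 distance of 1.93 Å at the transition state. The forecast of 2.05 Å for C6-C9 was 0.12 Å too long, which counts as a hit. The carbon-oxygen contact comes next, with a C5-O4 distance of 2.15 Å. The forecast of 2.35 Å for C5-O4 was 0.20 Å too long. For scale, the path ends with a C6-C9 distance of 1.56 Å at the product end of the path and a C5-O4 distance of 1.46 Å.

How far have these bonds come? Charges are IAO charges and bond orders are Wiberg bond orders in the IAO basis, at B3LYP-D3(BJ)/def2-SVP. The bond order of C5-O4 at the transition state, 0.30, is smaller than that of C6-C9, 0.51. C6-C9 has made 54% of its change in bond order at the transition state, and C5-O4 has made 33% of its change in bond order. On average the two forming bonds stand at 43% of their change in bond order. Of the stretching of the two forming bonds in the imaginary mode, C6-C9 makes up 74%. Around the old diene we read a bond order of 1.40 for C7-C1 at the transition state, a bond order of 1.28 for C6-C7 and a bond order of 1.44 for C1-C5, and the carbonyl carries a bond order of 1.40 for C9-O4. The blind forecast that the transition state would be central holds: this is a central transition state.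

Next we follow the electrons between the two molecules. Partner A has given up 0.26 e of charge at the transition state, and partner B has taken up 0.26 e of charge at the transition state. On the frontier orbitals, the gap from the HOMO of partner A to the LUMO of partner B at B3LYP-D3(BJ)/def2-SVP, 5.1 eV, is smaller than the gap from the HOMO of partner B to the LUMO of partner A at B3LYP-D3(BJ)/def2-SVP, 6.1 eV.

Now we turn to the energies. What follows is electronic energy at ωB97M-V/def2-TZVP on geometries from B3LYP-D3(BJ)/def2-SVP in the gas phase, with each barrier counted from the separated molecules, wherever nothing else is named. Across the whole step we have a reaction energy of -14.8 kcal/mol between the separate, relaxed molecules of the two sides, in electronic energy at ωB97M-V/def2-TZVP//B3LYP-D3(BJ)/def2-SVP in the gas phase. The cost of reaching the saddle point splits into distortion and interaction: the 20.8 kcal/mol of electronic energy to distort partner A, the 16.2 kcal/mol of electronic energy to distort partner B and the electronic interaction energy of -22.5 kcal/mol between them add up to the barrier of 14.5 kcal/mol in electronic energy above the separated molecules at B3LYP-D3(BJ)/def2-SVP in the gas phase. How high is the barrier across the functionals? One set of structures, the saddle point and the minima on both sides as optimised at B3LYP-D3(BJ)/def2-SVP, gives a barrier in electronic energy above the separated molecules in the gas phase of 14.5 kcal/mol at B3LYP-D3(BJ)/def2-SVP, 13.5 kcal/mol at B3LYP-D3(BJ)/6-31G(d), 18.9 kcal/mol at M06-2X/6-311+G(d,p), 21.6 kcal/mol at ωB97X-D/def2-TZVP and 19.4 kcal/mol at ωB97M-V/def2-TZVP. The blind forecast of 22.0 kcal/mol for the barrier in electronic energy above the separated molecules at ωB97M-V/def2-TZVP//B3LYP-D3(BJ)/def2-SVP in the gas phase was 2.6 kcal/mol too high.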